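Student: In this hydrogen shuffle from `[H]/N=C/CC(N)O` to `NCCC(N)=O`, which hydrogen goes across first, and how high is the hill?

Let us begin with what the drawing tells us. Here is the labelled reaction: `[H]/[N:2]=[CH:5]/C[CH:8](N)[OH:9]>>N[C:8](C[CH2:5][NH2:2])=[O:9]`. C8 carries four things: an amino group, the hydroxyl oxygen O9, the hydrogen H8, and a methylene carbon. That methylene carbon is the only link to C5, the carbon of the imine, which is doubly bonded to N2. O9 bears H9. In the product C8 has kept its amino group and is doubly bonded to O9, while C5 has acquired H8 and N2 has acquired H9. The bookkeeping is simple to write down. C8-H8 breaks and C5-H8 forms. O9-H9 breaks and N2-H9 forms. C8-O9 rises to a double bond, and C5-N2 drops to a single bond. At the transition state the reacting atoms form a ring of six atoms.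

Before any number, consider what somebody with only these drawings would say. The forecaster reasoned that the two hydrogens differ in character. It thought that H9 would travel as a proton from an acidic oxygen to a basic nitrogen at small cost. The forecaster pictured H8 as a hydride that should find its way to C5 expensive, since only one methylene carbon separates the two carbons. The forecaster argued that a protonated N2 would turn C5 into a stronger taker of hydride, so the proton should go first and the hydride afterwards. From this the forecaster concluded that the path would run in two stages over one saddle. It reasoned that the hard event would come near the end of the bond changes, so the transition state should be late. The forecaster expected the costly hydride shift to keep the barrier high.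

Now we walk along the computed path. Two conventions first. For the energies, unless something else is named, an energy here is an electronic energy at B3LYP-D3(BJ)/def2-SVP in the gas phase, and a barrier is counted from the minimum at the reactant end of the path. For the bonds, the bond orders are of Wiberg's kind, in the IAO basis.

Look at the hydroxyl hydrogen and its two neighbours at an opening point of the stretch, and compare with the two bonds to H8: 25% into the stretch of the path in which the bonds change, the electronic energy at B3LYP-D3(BJ)/def2-SVP in the gas phase stands at 31.0 kcal/mol above the minimum at the reactant end of the path; C5-H8 is 2.03 Å long (bond order 0.04), N2-H9 is 1.36 Å long (0.36), C8-H8 is 1.17 Å long (0.84), O9-H9 is 1.19 Å long (0.53).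

Where does the top of the hill lie? In the calculation the transition state comes at 49% of the stretch of the path in which the bonds change. On that location, the blind forecast that the transition state would be late does not hold: judged by how far the bond changes have come, the transition state is central.

What stands at the summit is a barrier in electronic energy above the minimum at the reactant end of the path at B3LYP-D3(BJ)/def2-SVP in the gas phase that comes to 45.9 kcal/mol. The second level, on the same geometry, has a barrier in electronic energy above the minimum at the reactant end of the path at ωB97M-V/def2-TZVP//B3LYP-D3(BJ)/def2-SVP in the gas phase that comes to 51.4 kcal/mol. As to the height, the blind forecast of 45.0 kcal/mol for the barrier in electronic energy above the minimum at the reactant end of the path at B3LYP-D3(BJ)/def2-SVP in the gas phase came out 0.9 kcal/mol too low, which counts as a hit.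

Your question about the sequence can be answered with the halfway marks of the two bonds that H9 and H8 trade. On the oxygen side, O9-H9 reaches half of its change at 31% of the stretch of the path in which the bonds change. On the imine carbon, C5-H8 reaches half of its change at 61% of that stretch. The blind forecast that O9-H9 would change before C5-H8 along the path holds: along the path C5-H8 lags behind O9-H9.

Does that gap split the path into separate episodes? The forecast that the path would run in two stages does not hold: the path has a single stage.

Finally, look at the product end, where H8 and H9 are to be sought at their new partners: 96% into the stretch of the path in which the bonds change, the electronic energy at B3LYP-D3(BJ)/def2-SVP in the gas phase stands at 2.7 kcal/mol below the minimum at the reactant end of the path; C5-H8 is 1.14 Å long (bond order 0.89), N2-H9 is 1.02 Å long (0.84), C8-H8 is 2.04 Å long (0.02), O9-H9 is 1.72 Å long (0.08).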